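The ring of atoms in which the bonds change belongs to the step `[H]/N=[C:9](/[NH:8]N)[C:1](C)(C)C>>C[CH:1](C)C.N=[C:9]=[N:8]N`, and at the saddle point it holds four atoms: C1, C9, N8 and H8. A carbon-hydrogen bond forms, a carbon-carbon bond breaks, a hydrogen-nitrogen bond breaks and a carbon-nitrogen single bond becomes a double bond: this step and the other members of its class, steps that start from one molecule, taken from two public data sets and computed anew, share this pattern of bonds. The sorting looks at the changing bonds and at which of them share an atom, at nothing beyond in the molecule; the members hold up to 9 non-hydrogen atoms. The single reactant is an amidrazone. Its central carbon, C9, carries three substituents: a tert-butyl group through C1, a doubly bonded imine nitrogen that bears one hydrogen, and N8 through a single bond. C1 is the quaternary carbon of the tert-butyl group and bears three methyl groups beside C9. N8 bears H8 and a terminal amino group beside C9. H8 is the one hydrogen on N8. The two atoms of the new bond start on neighbouring centres, H8 on N8 and C1 on C9, and these centres are directly bonded. In this step C1-H8 forms, N8-H8 breaks, C1-C9 breaks and N8-C9 rises to a double bond. Two molecules result. One is isobutane, `C[CH:1](C)C`, in which C1 now bears the former H8 where C9 stood. The other is the carbodiimide `N=[C:9]=[N:8]N`: C9 now has two neighbours, each joined to it by a double bond, and N8 bears no hydrogen. Both barriers count from the minimum at the reactant end of the path, at B3LYP-D3(BJ)/def2-SVP, with geometries and harmonic frequencies of that level, as an ideal gas at 298.15 K and 1 atm; in this class one molecule passes through the saddle point. The Gibbs free energy of activation is the electronic barrier plus the changes in zero-point energy and thermal enthalpy, plus the entropy term, which is minus the temperature times the change in entropy. This step's barrier goes from 93.7 kcal/mol in electronic energy to 87.4 kcal/mol in free energy: by -6.3 kcal/mol. Counted over 163 of the class's steps, the correction has a median of -5.2 kcal/mol; the middle four fifths reach from -7.4 kcal/mol to -3.5 kcal/mol; the step told here lies inside that range. A margin of 2.2 kcal/mol around the electronic barrier less 5.2 kcal/mol took in at least four in five of these steps: keep it for a further step. On this step the rule predicts 88.5 kcal/mol, the calculation finds 87.4 kcal/mol, 1.1 kcal/mol away, inside the margin.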